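Let us put the step on the board: `C[c:1]1oc(=O)[cH:4][cH:2][cH:3]1.CS[C:7]#[CH:6]>>CS[C:7]1=[CH:6][C@:1]2(C)OC(=O)[C@H:4]1[CH:2]=[CH:3]2`. C1 carries the methyl group and the ring oxygen, C4 stands next to the carbonyl carbon of the ring ester, C7 carries the methylthio group, and C6 carries a hydrogen. The step drawn here, read from left to right, is a Diels-Alder reaction of a 2-pyrone with an alkyne. We draw two new bonds, C1-C6 and C4-C7, and C2-C3 rises to a double bond, while C1-C3 and C2-C4 drop to single bonds and C6-C7 drops from a triple to a double bond. The ester group ends up as a bridge in the bicyclic product.

What might we say from the structures alone? The forecaster reasoned that the lactone carbonyl would make C1 the electrophilic end of the diene. It reasoned that sulfur donation would make C6 the nucleophilic end of the alkyne. The forecaster argued that pairing C6 with C1 would give a favourable orbital match. It thought a diene locked in a ring would need little reorganisation. The forecaster judged that the ring would be reluctant to give up its delocalisation, and it judged that an alkyne would be a less reactive partner than an alkene. For the overall energy, the forecaster reasoned that turning two pi bonds into two sigma bonds would release energy. It expected the lost ring delocalisation and the bridged frame to reduce that gain.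

Now we need a height for the climb. Unless something else is named, an energy here is an electronic energy at ωB97M-V/def2-TZVP on geometries from B3LYP-D3(BJ)/def2-SVP in the gas phase, and a barrier is counted from the separated molecules. Counted that way, the calculation gives a barrier of 22.1 kcal/mol in electronic energy above the separated molecules at ωB97M-V/def2-TZVP//B3LYP-D3(BJ)/def2-SVP in the gas phase. The blind forecast of 26.0 kcal/mol for the barrier in electronic energy above the separated molecules at ωB97M-V/def2-TZVP//B3LYP-D3(BJ)/def2-SVP in the gas phase was 3.9 kcal/mol too high.

We can also start the count at the complex of the two partners, and there we meet a barrier of 28.6 kcal/mol in electronic energy above the complex of the two partners at ωB97M-V/def2-TZVP//B3LYP-D3(BJ)/def2-SVP in the gas phase. How far apart do the two zeros lie? Counted from the complex of the two partners the barrier in electronic energy at B3LYP-D3(BJ)/def2-SVP in the gas phase is 8.8 kcal/mol higher than counted from the separated molecules. Keep basis-set superposition in mind: with a double-zeta basis, partners that sit close use each other's basis functions, so the complex and the saddle point both come out a few kcal/mol too low relative to the separated molecules.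

Next we hold the structures still and change the method. Keeping the structures of the saddle point and of the minima on both sides as B3LYP-D3(BJ)/def2-SVP gave them, the barrier in electronic energy above the separated molecules in the gas phase is 17.7 kcal/mol at B3LYP-D3(BJ)/def2-SVP, 20.8 kcal/mol at B3LYP-D3(BJ)/def2-TZVP, 17.6 kcal/mol at PBE0-D3(BJ)/def2-TZVP, 25.3 kcal/mol at ωB97X-D/def2-TZVP and 22.1 kcal/mol at ωB97M-V/def2-TZVP. Three of those values we can read as shifts from the first one. Going from B3LYP-D3(BJ)/def2-SVP to B3LYP-D3(BJ)/def2-TZVP//B3LYP-D3(BJ)/def2-SVP, in electronic energy in the gas phase, raises the barrier, counted from the separated molecules, by 3.1 kcal/mol. Alongside that, going from B3LYP-D3(BJ)/def2-SVP to ωB97X-D/def2-TZVP//B3LYP-D3(BJ)/def2-SVP, in electronic energy in the gas phase, raises the barrier, counted from the separated molecules, by 7.6 kcal/mol. The third case is this: going from B3LYP-D3(BJ)/def2-SVP to PBE0-D3(BJ)/def2-TZVP//B3LYP-D3(BJ)/def2-SVP, in electronic energy in the gas phase, moves the barrier, counted from the separated molecules, by 0.1 kcal/mol, which counts as about the same.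

Last, we wrap the molecules in a continuum. Going from the gas phase to a conductor-like polarizable continuum model of acetonitrile at B3LYP-D3(BJ)/def2-SVP, in electronic energy, moves the barrier, counted from the separated molecules, by 0.8 kcal/mol, which counts as about the same, and going from the gas phase to the SMD (solvation model based on density) continuum model of acetonitrile at B3LYP-D3(BJ)/def2-SVP, in electronic energy, moves the barrier, counted from the separated molecules, by 0.2 kcal/mol, which counts as about the same. We try the other solvent as well. Going from the gas phase to a conductor-like polarizable continuum model of toluene at B3LYP-D3(BJ)/def2-SVP, in electronic energy, moves the barrier, counted from the separated molecules, by 0.5 kcal/mol, which counts as about the same, and going from the gas phase to the SMD (solvation model based on density) continuum model of toluene at B3LYP-D3(BJ)/def2-SVP, in electronic energy, moves the barrier, counted from the separated molecules, by 0.2 kcal/mol, which counts as about the same.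

Where does the step lead? The path has a -33.7 kcal/mol reaction energy in electronic energy between the minima at the two ends of the path at ωB97M-V/def2-TZVP//B3LYP-D3(BJ)/def2-SVP in the gas phase. The same minima show a -29.3 kcal/mol reaction energy in electronic energy between the minima at the two ends of the path at B3LYP-D3(BJ)/def2-SVP in the gas phase. The separate molecules show a -40.2 kcal/mol reaction energy in electronic energy between the separate, relaxed molecules of the two sides at ωB97M-V/def2-TZVP//B3LYP-D3(BJ)/def2-SVP in the gas phase. The blind forecast of -17.0 kcal/mol for the reaction energy in electronic energy between the separate, relaxed molecules of the two sides at ωB97M-V/def2-TZVP//B3LYP-D3(BJ)/def2-SVP in the gas phase was 23.2 kcal/mol too high.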